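`[H]/N=C/[C:2](N)=[C:7](/[OH:9])[C:6](N)=O`

The bonds to be made and broken, C6-C2 and C7-C6, stand in the reaction `[H]/N=C/[C:2](N)=[C:7](/[OH:9])[C:6](N)=O>>[H]/N=C/[C:2](N)([C:6](N)=O)/[C-:7]=[O+:9]/[H]`. In this step a carbon-carbon bond forms, a carbon-carbon bond breaks, a carbon-oxygen single bond becomes a double bond and a carbon-carbon double bond becomes a single bond; the steps of its class, steps that start from one molecule, taken from a public data set and computed anew, all share this pattern of bonds between the same elements. The class takes in which changing bonds share an atom and leaves out all else in a structure; in size the members go up to 10 non-hydrogen atoms. The reactant is a single open-chain molecule, an enol whose carbon-carbon double bond joins C2 and C7. C2 carries an amino group and an imine carbon, which bears one hydrogen and a doubly bonded nitrogen with its own hydrogen. C7 carries the hydroxyl oxygen O9 and the carbonyl carbon C6. C6 belongs to a primary amide group: it bears an amino group and a carbonyl oxygen, and C7 is its one carbon neighbour. The amide carbon changes partner: C6-C2 forms at the carbon bearing the amino group, and C7-C6 breaks at the carbon bearing the hydroxyl group. C7-C2 drops to a single bond, and C7-O9 rises to a double bond. At the saddle point three of the four labelled atoms, C2, C6 and C7, form a ring, and O9 lies outside it. In the product C2 is a saturated carbon with four non-hydrogen neighbours, among them C6. C7 has two neighbours, C2 and O9, and carries a formal negative charge, while O9, bearing its hydrogen, carries a formal positive charge. Gas phase, electronic energies, barriers from the minimum at the reactant end of the path; the geometries come from B3LYP-D3(BJ)/def2-SVP. At M06-2X/def2-TZVP this step's barrier is 64.8 kcal/mol, at ωB97M-V/def2-TZVP 62.9 kcal/mol: a move by -1.9 kcal/mol. The 73 steps of its class computed alike show -1.0 kcal/mol in the median for that change, eight of ten between -1.7 kcal/mol and 0.0 kcal/mol: this step lies under the lower end of that span. In eight of ten or more of these steps the class's median, added to the barrier at M06-2X/def2-TZVP, gave the barrier at ωB97M-V/def2-TZVP to within 1.0 kcal/mol: on a next step of the class computed alike allow for that much. This step's own barriers, 64.8 kcal/mol at M06-2X/def2-TZVP and 62.9 kcal/mol at ωB97M-V/def2-TZVP, differ by 1.9 kcal/mol; the sum with the median, 63.8 kcal/mol, is 0.9 kcal/mol off, within the allowance; that allowance is the span's longer side from the median: a step can lie beyond the end nearer the median and within the allowance. This step is itself among the 73 steps counted.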